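I start with the reactant, `COC(/[CH:3]=[CH:1]/[CH2:8][O:7][C:6]#[N:4])OC`. A cyanate group hangs on an allylic methylene carbon, C8, through O7. O7 is bonded to C6, and C6 carries a triple bond to N4. C8 is joined to C1, and C1 is double-bonded to C3. On C3 sits the carbon that bears two methoxy groups.

Now the product, `[CH2:8]=[CH:1][C@@H:3]([N:4]=[C:6]=[O:7])C(OC)OC`. N4 is attached to C3. I commit to that: N4-C3 forms. O7 has let go of the methylene carbon: O7-C8 breaks. The rest is bookkeeping. C6-O7 rises to a double bond. C8-C1 rises to a double bond. C1-C3 drops to a single bond. C6-N4 drops to a double bond. The group on C3 is now an isocyanate, and a vinyl group stands next to it.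

I count the reacting atoms: C3, C1, C8, O7, C6, N4. They close a ring of six atoms at the transition state. Good, the step is clear.

How high is the barrier of this step? And what does that phrase mean, when one saddle point can be evaluated in several ways? I need a convention before any energy: unless something else is named, an energy here is an electronic energy at ωB97M-V/def2-TZVP on geometries from B3LYP-D3(BJ)/def2-SVP in the gas phase, and a barrier is counted from the reactant at its lowest located minimum.

With that fixed, the calculation finds an 18.8 kcal/mol barrier in electronic energy above the reactant at its lowest located minimum at ωB97M-V/def2-TZVP//B3LYP-D3(BJ)/def2-SVP in the gas phase.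

What do the other levels say on the same geometries? Side by side: on the geometries optimised at B3LYP-D3(BJ)/def2-SVP, the saddle point's and those of the minima on both sides, the barrier in electronic energy above the reactant at its lowest located minimum in the gas phase comes to 14.2 kcal/mol at B3LYP-D3(BJ)/def2-SVP, 15.6 kcal/mol at B3LYP/6-31G(d), 22.7 kcal/mol at M06-2X/6-31G(d) and 18.8 kcal/mol at ωB97M-V/def2-TZVP.

Next I take each shift against the geometry's own level. By the computed energies, going from B3LYP-D3(BJ)/def2-SVP to B3LYP/6-31G(d)//B3LYP-D3(BJ)/def2-SVP, in electronic energy in the gas phase, raises the barrier, counted from the reactant at its lowest located minimum, by 1.4 kcal/mol.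

For the remaining functional, going from B3LYP-D3(BJ)/def2-SVP to M06-2X/6-31G(d)//B3LYP-D3(BJ)/def2-SVP, in electronic energy in the gas phase, raises the barrier, counted from the reactant at its lowest located minimum, by 8.5 kcal/mol.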